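I begin with the drawn structures: `CC([C@@H]1CC[C@]2([C@H]([C@@H](CC(=C)[C@H]([C@@H]1[OH:2])O2)O)O)C)C.[n+:7]1([C:9](C)=O)ccc(cc1)N(C)C.[O-:1]C(C)=O>>C[C@@]12[C@@H](O)[C@H](O)CC(=C)[C@H]([C@H]([O:2][C:9](=O)C)[C@@H](CC1)C(C)C)O2.CC([OH:1])=O.c1c(N(C)C)cc[n:7]c1`

I read the reactants one at a time. The substrate carries three hydroxyl groups, and a label marks the one with O2, whose hydrogen I call H2. It also has an isopropyl group, an ether oxygen and an exocyclic methylene. The acetyl dimethylaminopyridinium has C9 bound to the ring nitrogen N7 and carries a positive charge. The acetate carries a negative charge, and O1 is its marked oxygen.

As drawn, the step is an acyl transfer from an acyl pyridinium ion to an alcohol, with a carboxylate taking the proton.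

I fix the bonds. O2-C9 forms. H2-O1 forms. C9-N7 breaks. O2-H2 breaks.

Before any result, I set down the forecast. The forecaster saw the drawings, the bonds that change, the method and what was asked, and no number. The forecaster reasoned that Coulomb attraction should bind the reactants tightly as an ion pair in the gas phase. It thought this stabilisation should weigh on the barrier. The forecaster expected the neighbours of the hydroxyl carbon to add a small cost as O2 approaches C9. The forecaster judged the acylpyridinium highly electrophilic and the acetate a strong base in the gas phase. The forecaster inferred a figure for the barrier from these opposing effects.

The proton came next in that reasoning. The forecaster reasoned that the hydroxyl was less acidic than acetic acid in the gas phase. The forecaster reasoned that H2 should move to the acetate only once O2 bonds to C9. It thought O2 should become much more acidic as that bond forms. The forecaster expected H2 slightly past the centre of a short, strong bridge between O2 and O1. The forecaster guessed a length for O2-H2 and a length for H2-O1.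

Now I turn to the calculation.

The source of geometries and energies is a neural network potential named OrbMol v2. The potential was fitted to ωB97M-V with def2-TZVPD. A small network taught on like steps at the potential's target DFT level adjusted the electronic energies and left the geometries unchanged. Barriers are counted from the reactant-side minimum, in gas-phase electronic energy; at the reactant end the molecules form one complex.

I ask how high the step is. I find a 13.3 kcal/mol barrier. The blind guess of 12.0 kcal/mol for the barrier ended up 1.3 kcal/mol too low. The barrier counts from a single arrangement and conformer of the partners, and a lower one is not ruled out.

I commit to the energy of the whole step too: a -18.6 kcal/mol reaction energy between the minima at either end, where the products remain together as one complex.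

Now the heavy atoms around C9. I read O2-C9 measuring 1.91 Å at the saddle point, against O2-C9 measuring 1.35 Å at the product end. On the side of N7 I see C9-N7 measuring 1.46 Å at the reactant end of the path, and then C9-N7 measuring 1.53 Å at the saddle.

The bond orders are Wiberg values, by GFN2-xTB. For these two bonds I note a bond order of 0.36 for O2-C9 at the transition state and a bond order of 0.82 for C9-N7. For the proton I note a bond order of 0.34 for O2-H2 and a bond order of 0.47 for H2-O1.

Next I take the acetate side. My reference is H2-O1 measuring 0.99 Å at the end of the path. The proton sits with an H2-O1 length of 1.17 Å at the saddle point. The forecast of 1.20 Å for H2-O1 came out 0.03 Å too long.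

One bond remains. I begin with O2-H2 measuring 0.99 Å at the path's start. Then comes O2-H2 measuring 1.25 Å at the transition state. The forecast of 1.22 Å for O2-H2 ended up 0.03 Å too short. The electronic energies contain no zero-point energy, and a hydrogen moves in this step. The drawing leaves out a hydrogen bond from H2 to a bridging oxygen, present at the start and at the end. The drawing leaves out a hydrogen bond from a hydroxyl hydrogen that stays on its atom to an oxygen (two bonds from O1), present at all three points. At the end of this path the pyridine has left the carbon; a shallow tetrahedral adduct on the way is not ruled out at the reference level.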